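`C[C:7]1=[CH:11][CH2:12][CH2:1][CH:3]=[C:4]1C=O.Cl[C:8]#[CH:9]`

Which bonds have to be made and broken among H12, H1, C1, C8, C9 and C12 in `C[C:7]1=[CH:11][CH2:12][CH2:1][CH:3]=[C:4]1C=O.Cl[C:8]#[CH:9]>>C[c:7]1[cH:11][cH:12][cH:1][cH:3][c:4]1C=O.Cl[CH:8]=[CH2:9]`?

The step drawn here, read from left to right, is a transfer of two hydrogens from a cyclohexadiene to an alkyne, drawn as one step.

H12-C12 and C1-H1 break. H12-C9 and H1-C8 form.

What does the cyclohexadiene hold at the reacting atoms? Its six-membered ring runs through C7, C11, C12, C1, C3 and C4. C12 and C1 are neighbouring methylene carbons, each bearing two hydrogens: H12 is one of the pair on C12, H1 one of the pair on C1. The ring's double bonds are C7-C11 and C3-C4. C7 bears a methyl group and C4 a formyl group.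

What does the alkyne hold? C8 bears chlorine, C9 bears one hydrogen, and C9-C8 is the triple bond.

Where does each hydrogen end up? H12 lands on C9, the hydrogen-bearing end of the alkyne. H1 lands on C8, the chlorine-bearing end.

What is new in the products? The six-membered ring is now a benzene ring: C12-C1 gains double-bond character, as do C12-C11 and C1-C3, and C12 and C1 each bear one hydrogen. C9-C8 drops to a double bond, in chloroethene, with chlorine and the former H1 on C8 and two hydrogens, H12 among them, on C9.

Both barriers count from the separated molecules, at B3LYP-D3(BJ)/def2-SVP, with geometries and harmonic frequencies of that level, as ideal gases at 298.15 K and 1 atm each; in this class two molecules meet at the saddle point. Three terms lead from the electronic barrier to the free energy of activation: zero-point energy, thermal enthalpy, and minus the temperature times the entropy, each as a change. On this step a correction of +7.6 kcal/mol links the electronic barrier, 23.8 kcal/mol, to the barrier in free energy, 31.4 kcal/mol. At the saddle point the two partners travel and tumble as one body; the free motion that is lost shows in the entropy term, +11.0 kcal/mol by itself. The median of the corrections over 46 counted steps of this class is +7.6 kcal/mol; between +7.1 kcal/mol and +9.1 kcal/mol lie four of five; the step told here lies inside that range. Expect a further step's barrier in free energy to be its electronic barrier plus 7.6 kcal/mol, with a margin of 1.5 kcal/mol, as in at least four of five counted steps of the class. Applied here the rule yields 31.4 kcal/mol, the calculation 31.4 kcal/mol; that leaves 0.0 kcal/mol, which is inside the margin. With the geometries unchanged, a better level, ωB97M-V/def2-TZVP, gives this step an electronic barrier of 34.6 kcal/mol.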